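The reactant end of the path holds two molecules. One is `C[S:1]COC(C)=O`, a sulfide whose sulfur S1 carries a methyl group and a methylene group, and that methylene group belongs to an ester group through its oxygen. The other is `[O:2]=[C:4]([O:3][OH:5])C1CC1`, a peracid built on a three-membered carbon ring: the ring bears C4, C4 is double-bonded to O2 and singly bonded to O3, O3 is bonded to O5, and O5 carries H5. The reaction as drawn, with the reacting atoms labelled, is `CC(=O)OC[S:1]C.C1CC1[C:4](=[O:2])[O:3][OH:5]>>CC(=O)OC[S@:1](C)=[O:5].C1CC1[C:4]([OH:2])=[O:3]`. The step drawn here, read from left to right, is an oxidation of a sulfide or thiophene at sulfur by a peracid.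

Reading the two sides against each other, two bonds form, S1-O5 and H5-O2, and two break, O5-H5 and O5-O3. In the drawing, C4-O2 drops to a single bond and O3-C4 rises to a double bond. The products are `CC(=O)OC[S@:1](C)=[O:5]`, in which S1 bears O5, and `[O:3]=[C:4]([OH:2])C1CC1`, in which O2 bears the former H5. What remains open is how these changes are spaced along the path and how high the path climbs.

For all that comes next, barriers are counted from the complex of the two partners; unless something else is named they are given in electronic energy, in the gas phase, at B3LYP-D3(BJ)/def2-SVP. Bond orders are Wiberg bond orders in the IAO basis.

The atom to look at is O5, which the reactant binds to O3 and H5 and the drawn product binds to S1. At 24% of the stretch of the path in which the bonds change the electronic energy at B3LYP-D3(BJ)/def2-SVP in the gas phase is 12.8 kcal/mol above the complex of the two partners, with S1-O5 at 2.31 Å (bond order 0.27), H5-O2 at 1.69 Å (0.12), O5-H5 at 1.00 Å (0.73), O5-O3 at 1.68 Å (0.69).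

Where does the transition state lie? The transition state comes at 42% of the stretch of the path in which the bonds change. How far have the bond changes come at that point? Judged by how far the bond changes have come, the transition state is early. Which of the two breaking bonds at O5 has moved further there? At the transition state, O5-H5 is less advanced than O5-O3. How high is that saddle point? The path's own summit corresponds to a 14.4 kcal/mol barrier in electronic energy above the complex of the two partners at B3LYP-D3(BJ)/def2-SVP in the gas phase. Beside it stands a 22.9 kcal/mol barrier in electronic energy above the complex of the two partners at ωB97M-V/def2-TZVP//B3LYP-D3(BJ)/def2-SVP in the gas phase.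

Do the four bonds change together or one after the other? Along the path O5-H5 lags behind S1-O5, and along the path O5-O3 changes before H5-O2. For the two bonds at H5, along the path H5-O2 and O5-H5 change together. The path runs in one stage.

Attention now turns to H5, which the reactant binds to O5 and the drawn product binds to O2. At 100% of the stretch of the path in which the bonds change the electronic energy at B3LYP-D3(BJ)/def2-SVP in the gas phase is 15.2 kcal/mol below the complex of the two partners, with S1-O5 at 1.63 Å (bond order 1.07), H5-O2 at 1.06 Å (0.63), O5-H5 at 1.51 Å (0.22), O5-O3 at 2.31 Å (0.03). The point at 100% of that stretch is not the path's end: its energy stands 23.0 kcal/mol above the minimum at the product end of the path. The calculation gives a -38.2 kcal/mol reaction energy in electronic energy between the minima at the two ends of the path at B3LYP-D3(BJ)/def2-SVP in the gas phase. The def2-SVP basis is too small for the bonds of oxidised sulfur. B3LYP-D3(BJ)/def2-SVP puts this step's reaction energy too high: on the same geometries ωB97M-V/def2-TZVP gives -47.2 kcal/mol.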